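`C1CC1[N+:6](=[CH2:2])[O-:9].O=[N+]([O-])[C:4]1=[CH:3]CCC1`

Student: Can you walk me along this reaction, from the two partners to the ring they make?

Tutor: Gladly. We begin with the ring of atoms in which the bonds change: five atoms, C2, N6, O9, C3 and C4. Here is the reaction as drawn: `C1CC1[N+:6](=[CH2:2])[O-:9].O=[N+]([O-])[C:4]1=[CH:3]CCC1>>O=[N+]([O-])[C@@:4]12CCC[C@@H:3]1[O:9][N:6](C1CC1)[CH2:2]2`. Take the partners one at a time. In `[CH2:2]=[N+:6]([O-:9])C1CC1`, N6 carries the positive charge and a cyclopropyl group, O9 carries the negative charge and is singly bonded to N6, and C2 is the methylene end, double-bonded to N6. The other partner, `O=[N+]([O-])[C:4]1=[CH:3]CCC1`, is built on a five-membered carbon ring. C3 and C4 are the two carbons of its double bond; C4 carries the nitro group and C3 carries one hydrogen.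

Now read across the arrow. Two bonds form, C2-C4 and O9-C3. C2-N6 drops to a single bond, and C4-C3 drops to a single bond. The nitro group stays on C4 and the cyclopropyl group stays on N6, and the old carbon ring and the new ring share C4-C3. As drawn, from left to right, this step is a 1,3-dipolar cycloaddition of a nitrone to an alkene. The ring that holds the reacting double bond sits under the dipole's middle atom, and the group on that ring's reacting carbon points away from that atom.

Two things are open for us on this walk: where the transition state lies, and how high its barrier stands. We need the conventions for the walk. The level is B3LYP-D3(BJ)/def2-SVP in the gas phase, the energies are given in electronic energy and a barrier is counted from the complex of the two partners, unless something else is named. By bond order is meant the Wiberg bond order in the IAO basis, by charge the IAO charge.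

Keep your eye on the pairs C2 with C4 and O9 with C3, the atoms that the new bonds join. 23% of the way along the stretch of the path in which the bonds change, the electronic energy at B3LYP-D3(BJ)/def2-SVP in the gas phase lies 7.6 kcal/mol above the complex of the two partners; C2-C4 measures 2.57 Å (bond order 0.10), O9-C3 measures 2.21 Å (0.18).

Where does the transition state lie? The transition state comes at 53% of the stretch of the path in which the bonds change.

What do C2-C4 and O9-C3 measure at that point? 53% of the way along the stretch of the path in which the bonds change, the electronic energy at B3LYP-D3(BJ)/def2-SVP in the gas phase lies 13.2 kcal/mol above the complex of the two partners; C2-C4 measures 2.21 Å (bond order 0.35), O9-C3 measures 1.91 Å (0.48).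

How far have the two forming bonds come by then, in bond order? The two forming bonds have made 43% of their change in bond order at the transition state, on average: by that measure (under 40% early, over 60% late) it is central; where it lies on the way, in per cent of the stretch, is another measure.

How high is the barrier at this saddle point? The path has a barrier that comes to 13.2 kcal/mol in electronic energy above the complex of the two partners at B3LYP-D3(BJ)/def2-SVP in the gas phase. Beside it stands a barrier that comes to 15.6 kcal/mol in electronic energy above the complex of the two partners at ωB97M-V/def2-TZVP//B3LYP-D3(BJ)/def2-SVP in the gas phase.

Walk on now, and look once more at C2-C4 and O9-C3. 97% of the way along the stretch of the path in which the bonds change, the electronic energy at B3LYP-D3(BJ)/def2-SVP in the gas phase lies 10.0 kcal/mol below the complex of the two partners; C2-C4 measures 1.67 Å (bond order 0.88), O9-C3 measures 1.49 Å (0.90). At 97% of that stretch the path is not yet at its end: the energy there lies 9.9 kcal/mol above the minimum at the product end of the path. The step has a reaction energy that comes to -19.9 kcal/mol in electronic energy between the minima at the two ends of the path at B3LYP-D3(BJ)/def2-SVP in the gas phase.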